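`[CH2:3]1[CH2:7][C@H:1]([CH2:4][N:2]([c:5]2[cH:8]c(-c3cc(c(cc3)Sc3ccc4c(OCCO4)c3)C(F)(F)F)ccn2)[CH2:6]1)[C:9](=O)O`

The molecule contains a piperidine ring, a pyridine ring, a benzene ring and a benzodioxane unit, which is a benzene ring fused to a dioxane ring. N2 of the piperidine is bonded directly to C5 of the pyridine, and C1 of the piperidine carries the carboxylic acid C9. The pyridine is joined by a single bond to the benzene ring, which bears a trifluoromethyl group, and a sulfur atom links that benzene ring to the benzodioxane unit. The structure is `[CH2:3]1[CH2:7][C@H:1]([CH2:4][N:2]([c:5]2[cH:8]c(-c3cc(c(cc3)Sc3ccc4c(OCCO4)c3)C(F)(F)F)ccn2)[CH2:6]1)[C:9](=O)O`. The moving part is the ring C1-C4-N2-C6-C3-C7, and the aromatic rings lie outside it. The motion is a piperidine ring moving out of its chair. C9 on C1 is equatorial in the starting chair. Geometries and energies were computed with OrbMol v2 (a neural network potential).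

The forecaster began from cyclohexane, where leaving the chair forces several bonds through near-eclipsed arrangements at a half-chair-like crest, and took the twist-boat to lie well above the chair through leftover torsional strain and some cross-ring crowding. N2 changed this picture somewhat, the forecaster reasoned, as its lone pair was delocalised into the electron-poor pyridine through C5 and the centre was flattened. Torsions about C4-N2 and N2-C6 were judged softer than carbon-carbon torsions, and the flattened centre already resembled part of a half-chair, which put the barrier slightly below the carbocyclic value. Contacts of the hydrogen on C8 and the pyridine nitrogen with the hydrogens on C4 and C6 were weighed next, and the forecaster expected ring motion to change them only slightly. The acid C9 was thought able to stay pseudo-equatorial in a favourable twist-boat and to add little strain. Its hydroxyl might approach N2 in the gas phase, but that nitrogen seemed a poor acceptor, worth at most a small stabilisation. The distant aryl thioether and trifluoromethyl portion was treated as a spectator, and both the crest and the twist-boat were placed a little under the plain carbocycle.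

The potential was fitted to ωB97M-V/def2-TZVPD. The ring begins as a chair and finishes as a twist-boat. Barriers count from the first minimum, as gas-phase electronic energy. The computation gives a saddle point 5.9 kcal/mol above the start. A single initial conformer stands behind the barrier. The step ends 3.4 kcal/mol above its start. The profile also contains 2.5 kcal/mol for the reverse step. The total of the bond angles around N2 moves from about 350° through 359° at the top of the barrier to about 355°. The tilt about N2-C5, counted from flat, is about 0° at the top of the barrier. The group joined through N2-C5 turns as well. For the barrier the forecast stood at 9.6 kcal/mol, 3.7 kcal/mol too high. The forecast of 4.8 kcal/mol for end minus start proved 1.4 kcal/mol too high. The inverted chair lies beyond this step and was not calculated.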